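Study notes, one step to keep straight: `FC(F)(F)[C:7]([CH:4]=[C:10]=[O:5])=[O:1].C[C:3](C(F)(F)F)=[O:9]>>C[C@@:3]1(C(F)(F)F)[O:1][C:7](C(F)(F)F)=[CH:4][C:10](=[O:5])[O:9]1`.

The forecaster pictured a four-atom chain running from O1 through C7 and C4 to C10, with C3 and O9 on the other molecule as the two-atom part. It reasoned that O9 would close onto C10 and that O1 would close onto C3.

The step drawn here, read from left to right, is a [4+2] cycloaddition of an alpha-oxoketene with a carbonyl compound to a 1,3-dioxin-4-one. Partner A is `[O:5]=[C:10]=[CH:4][C:7](=[O:1])C(F)(F)F`, which bears O1, C4, O5, C7 and C10, and partner B is `C[C:3](=[O:9])C(F)(F)F`, which bears C3 and O9.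

Now the drawing itself. In partner A, C7 carries a trifluoromethyl group and the carbonyl oxygen O1, C4 bears one hydrogen and links C7 to C10, and C10 is the central ketene carbon with O5 on it. In partner B, C3 carries a methyl group, a trifluoromethyl group and the carbonyl oxygen O9. Nothing leaves: every atom of both molecules ends up in the one product. The product is a six-membered ring with two ring oxygens. Walking round it gives C3, O1, C7, C4, C10, O9 and back to C3. O1-C3 and C10-O9 form. C7-C4 rises to a double bond, while O1-C7, C4-C10 and C3-O9 each drop to a single bond.

The forecaster reasoned that C10 would be strongly electrophilic with the trifluoroacetyl group conjugated to it. It reasoned that the trifluoromethyl group on C3 would make O9 a poor donor, but it still expected C10-O9 to be the shorter of the two new bonds. C3 should be highly electrophilic thanks to that same group, and that should keep the two closures from drifting apart in progress. The forecaster concluded that the transition state would sit roughly midway between reactant and product in bonding terms. The forecaster reasoned that the strongly polarized partners and the linear ketene would keep the barrier down.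

What does the saddle point look like? The path runs in one stage, and the structure has a single imaginary frequency of 211i cm-1. Of the stretching of the two forming bonds in the imaginary mode, O1-C3 makes up 38%; of the stretching of the two forming bonds in the imaginary mode, C10-O9 makes up 62%.

Take the two forming bonds one at a time. The optimised structure has O1-C3 at 2.06 Å at the transition state, and the forecast of 2.15 Å for O1-C3 was 0.09 Å too long, which counts as a hit. For scale, the path ends with O1-C3 at 1.43 Å at the product end of the path. On the other side of the ring, the saddle point shows C10-O9 at 1.98 Å at the transition state. The forecast of 1.85 Å for C10-O9 was 0.13 Å too short, which counts as a hit. For scale again, the path ends with C10-O9 at 1.39 Å at the product end of the path. Side by side, C10-O9 at the transition state, 1.98 Å, is shorter than O1-C3, 2.06 Å.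

How far along are they in bonding terms? Charges are IAO charges and bond orders are Wiberg bond orders in the IAO basis, at B3LYP-D3(BJ)/def2-SVP. The saddle point carries O1-C3 with a bond order of 0.23 at the transition state and C10-O9 with a bond order of 0.27. Inside partner A we have C7-C4 with a bond order of 1.30, O1-C7 with a bond order of 1.56 and C4-C10 with a bond order of 1.36. Partner B has C3-O9 with a bond order of 1.60, and the ketene end of partner A has O5-C10 with a bond order of 2.09. O1-C3 has made 25% of its change in bond order, and C10-O9 has made 28% of its change in bond order. The two forming bonds have made 26% of their change in bond order on average. The blind forecast that the transition state would be central does not hold: the saddle point is early. At the transition state, C10-O9 and O1-C3 are about equally far along.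

Then the charge between the two molecules. Partner A has taken up 0.03 e of charge at the transition state, and partner B has given up 0.03 e of charge at the transition state.

Now for what the step costs, starting with the convention: unless something else is named, an energy here is an electronic energy at ωB97M-V/def2-TZVP on geometries from B3LYP-D3(BJ)/def2-SVP in the gas phase, and a barrier is counted from the complex of the two partners. Deforming the two molecules into their saddle-point shapes is the opening item: the electronic distortion energy of partner A at B3LYP-D3(BJ)/def2-SVP in the gas phase, 13.4 kcal/mol, is larger than that of partner B, 5.7 kcal/mol. Set against that is an electronic interaction energy of -23.9 kcal/mol between the two distorted partners at the transition state at B3LYP-D3(BJ)/def2-SVP in the gas phase.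

On the orbital side, the calculation has the HOMO of partner A at -7.9 eV at B3LYP-D3(BJ)/def2-SVP and the LUMO of partner A at -2.3 eV at B3LYP-D3(BJ)/def2-SVP. Across from them stand the HOMO of partner B at -7.9 eV at B3LYP-D3(BJ)/def2-SVP and the LUMO of partner B at -1.7 eV at B3LYP-D3(BJ)/def2-SVP. Those levels pair up in two ways, and the gap from the HOMO of partner A to the LUMO of partner B at B3LYP-D3(BJ)/def2-SVP, 6.3 eV, is larger than the gap from the HOMO of partner B to the LUMO of partner A at B3LYP-D3(BJ)/def2-SVP, 5.6 eV.

Overall the step comes with a reaction energy of -22.0 kcal/mol in electronic energy between the minima at the two ends of the path at ωB97M-V/def2-TZVP//B3LYP-D3(BJ)/def2-SVP in the gas phase.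

Last comes the height of the climb. The barrier in electronic energy above the complex of the two partners in the gas phase, always with the saddle point and the minima on both sides as optimised at B3LYP-D3(BJ)/def2-SVP, comes to 5.4 kcal/mol at B3LYP-D3(BJ)/def2-SVP, 6.6 kcal/mol at B3LYP/6-31G(d), 6.2 kcal/mol at PBE0-D3(BJ)/def2-TZVP, 10.8 kcal/mol at ωB97X-D/def2-TZVP and 9.3 kcal/mol at ωB97M-V/def2-TZVP. The blind forecast of 14.0 kcal/mol for the barrier in electronic energy above the complex of the two partners at ωB97M-V/def2-TZVP//B3LYP-D3(BJ)/def2-SVP in the gas phase was 4.7 kcal/mol too high.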